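`C[C:9]#[N+:2][O-:3].C/[CH:4]=[N:6]/c1ccccc1>>C[C:9]1=[N:2][O:3][C@H:4](C)[N:6]1c1ccccc1`

`[CH:9]#[N+:2][O-:3].C/[CH:4]=[N:6]/c1ccccc1>>C[C@@H:4]1[O:3][N:2]=[CH:9][N:6]1c1ccccc1`

One class holds both reactions shown: taken from left to right as drawn, either one is a 1,3-dipolar cycloaddition of a nitrile oxide to an imine.

The methyl member and the hydrogen member start from the same imine: C4 double-bonded to N6, with a methyl group on C4 and a phenyl ring on N6. Its partner on the left-hand side is in each case a nitrile oxide, the chain C9, N2, O3, with a triple bond C9-N2, a positive formal charge on N2 and a negative one on O3. On the right-hand side of each reaction stands one molecule with no formal charges: a five-membered ring running C9, N2, O3, C4, N6 and back to C9. The ring has two bonds that the left-hand side lacks, C9-N6 and O3-C4. C9-N2, triple on the left, is drawn double on the right, and N6-C4 drops to a single bond. No pair of atoms bonded on the left-hand side is parted on the right.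

The one group changed is the group on C9: a methyl group in the methyl member, a hydrogen atom in the hydrogen member. On the left-hand side it stands directly on C9, the carbon of the triple bond. On the right-hand side it stands on C9 again, the ring carbon that holds the double bond to N2 and the new bond to N6.

The level B3LYP-D3(BJ)/def2-SVP and the gas phase are common to the four reaction energies; for both members the reaction energy is taken between the separate, relaxed molecules of the two sides, right-hand side less left-hand side; structures are not part of the comparison: reactants and products are those of B3LYP-D3(BJ)/def2-SVP, and so are the harmonic frequencies; a difference of 1.0 kcal/mol or less is too close to call; above that, the lower reaction energy is the more negative or less positive one; the zero-point-corrected energy of a molecule is its electronic energy together with what its harmonic vibrations hold at absolute zero.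

In electronic energy the methyl member shows a reaction energy of -39.7 kcal/mol, the hydrogen member one of -41.1 kcal/mol; the two differ by 1.4 kcal/mol, with the hydrogen member the lower.

In the zero-point-corrected energy the reaction energy of the methyl member is -35.3 kcal/mol and that of the hydrogen member -35.8 kcal/mol; with a difference of 0.5 kcal/mol no lower member is named.

On paper, the hydrogen member's reaction forwards and the methyl member's backwards add up to an exchange, whose energy is the hydrogen member's reaction energy less the methyl member's.

As the kind of energy changes, the methyl member's reaction energy shifts by +4.4 kcal/mol, the hydrogen member's by +5.3 kcal/mol; the difference reads -1.4 kcal/mol in electronic energy and -0.5 kcal/mol in the zero-point-corrected energy and so changes by 0.9 kcal/mol.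

From 67 reactions of this class 81 pairs were formed and counted: 0.8 kcal/mol is the median size of a difference's change, 4.2 kcal/mol that of a reaction energy's shift; in eight pairs out of ten the change is 1.3 kcal/mol or less; a lower member is named in electronic energy in 67 pairs; in the zero-point-corrected energy that member stays lower in 61, gives way in none, and the call is too close in 6; the pairs counted for the class include this pair.

For one more pair from the class, estimate the difference in the zero-point-corrected energy by the one in electronic energy; eight times out of ten the two lie within 1.3 kcal/mol; the ranking is kept in 61 of 67 ranked pairs; for a single reaction energy the median shift is 4.2 kcal/mol: at least twice a difference's 0.8 kcal/mol; what is measured is the change of the kind of energy, not the error of the harmonic treatment.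

Held against that rule, this pair's difference changes by 0.9 kcal/mol, within the rule's 1.3 kcal/mol; the ranking that can be given in electronic energy, with the hydrogen member lower, is too close to call in the zero-point-corrected energy.

How often such an estimate holds was counted on some computed cases of the class; for further cases it may hold less often.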